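I start with the structures: `Brc1ccc(-[c:10]2[n:6][n:4][cH:7][n:11][n:3]2)cc1.CO[C:2]#[CH:8]>>CO[C:2]1=[CH:8][C@:10]2(c3ccc(Br)cc3)[N:6]=[N:4][C@H:7]1[N:11]=[N:3]2`. I read the left side now. C10 carries the bromophenyl group. C7 carries a hydrogen. The ring holding them has six atoms: C10, N6, N4, C7, N11 and N3. Four of those atoms are nitrogen. N3 and N6 are bonded to C10. N4 and N11 are bonded to C7. Each way around the ring from C10 to C7 passes two nitrogens. Next, the alkyne. It has two carbons, C2 and C8. C2 carries the methoxy group. C8 carries a hydrogen.

Now the right side. C10 is bonded to C8, and C7 is bonded to C2. So the methoxy-bearing carbon ends up on the ring carbon with the hydrogen, and the bromophenyl group ends up next to C8. Two bonds form: C10-C8 and C7-C2. C8-C2 drops to a double bond. N3-N11 rises to a double bond, and so does N6-N4. C10-N3, C10-N6, N11-C7 and N4-C7 each drop to a single bond. That settles my reading of the drawing.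

The step drawn here, read from left to right, is a Diels-Alder reaction of an azine with an alkyne. The path has a single stage.

I need my conventions in place before any number. What follows is electronic energy at B3LYP-D3(BJ)/def2-SVP in the gas phase, with each barrier counted from the complex of the two partners, wherever nothing else is named. Charges are IAO charges and bond orders are Wiberg bond orders in the IAO basis.

I turn to C10-C8 and C7-C2 now. Once 25% of the stretch of the path in which the bonds change lies behind, the electronic energy at B3LYP-D3(BJ)/def2-SVP in the gas phase has come to 18.2 kcal/mol above the complex of the two partners; C10-C8 measures 2.26 Å (bond order 0.20), C7-C2 measures 2.40 Å (0.14).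

Where does the transition state lie? The transition state lies at 41% of the stretch of the path in which the bonds change.

How high does it stand? The calculation gives a barrier of 21.3 kcal/mol above the complex of the two partners, in electronic energy at B3LYP-D3(BJ)/def2-SVP in the gas phase. Beside it stands a barrier of 22.8 kcal/mol above the complex of the two partners, in electronic energy at ωB97M-V/def2-TZVP//B3LYP-D3(BJ)/def2-SVP in the gas phase.

How far have the forming bonds come there? At the transition state the two forming bonds stand, on average, at 32% of their change in bond order; under 40% counts as early and over 60% as late, so it is early; the per cent of the stretch measures something else, the place on the way.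

I return to C10-C8 and C7-C2. Once 74% of the stretch of the path in which the bonds change lies behind, the electronic energy at B3LYP-D3(BJ)/def2-SVP in the gas phase has come to 1.0 kcal/mol below the complex of the two partners; C10-C8 measures 1.75 Å (bond order 0.82), C7-C2 measures 1.86 Å (0.70).

At 74% of that stretch the path is not yet at its end: the energy there lies 30.6 kcal/mol above the minimum at the product end of the path. For the whole step I note a reaction energy of -31.6 kcal/mol between the minima at the two ends of the path, in electronic energy at B3LYP-D3(BJ)/def2-SVP in the gas phase.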